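In `CC(=O)c1cc[n:6]cc1.C[C:9](=[O:8])[O:5][OH:4]>>CC(=O)c1cc[n+:6]([O-:4])cc1.C[C:9]([OH:8])=[O:5]`, two bonds have to be made, N6-O4 and H4-O8, and two have to be broken, O4-H4 and O4-O5. As drawn, from left to right, this step is an oxidation of a pyridine at nitrogen to its N-oxide by a peracid. N6 is the nitrogen of a six-membered ring that carries an acetyl group on the carbon opposite it. On the left-hand side N6 holds no bond to oxygen; on the right-hand side it bears a formal positive charge, with O4 attached as the negatively charged oxygen. In the peracid, O4 carries H4 and is joined to O5, and O5 is joined to C9, which also bears O8 as its carbonyl oxygen and a methyl group. O4 moves from O5 to N6, and H4 moves from O4 to O8. In the acid on the right, O5-C9 rises to a double bond and C9-O8 drops to a single bond.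

The saddle point of this step and the minima on both sides were optimised at B3LYP-D3(BJ)/def2-SVP in gas phase; each other level taken up here is a single point on those geometries. How high does the saddle point stand above the separated molecules, and how far does that number differ from level to level? What does another basis set alone do to it, and what does another functional on the same basis set do? Unless something else is named, an energy here is an electronic energy at B3LYP-D3(BJ)/def2-SVP in the gas phase and a barrier is counted from the separated molecules.

The level to take up at the start has the functional of the geometry's own level and another basis set. With B3LYP-D3(BJ)/def2-SVP as the reference, B3LYP-D3(BJ)/6-31G(d)//B3LYP-D3(BJ)/def2-SVP moves the barrier, counted from the separated molecules, by no more than 0.1 kcal/mol, in electronic energy in the gas phase: the two values count as about the same. Another functional on the original basis set comes next. With B3LYP-D3(BJ)/def2-SVP as the reference, PBE0-D3(BJ)/def2-SVP//B3LYP-D3(BJ)/def2-SVP gives a barrier, counted from the separated molecules, that is 3.4 kcal/mol higher, in electronic energy in the gas phase. A further functional on that basis set stands beside it. With B3LYP-D3(BJ)/def2-SVP as the reference, ωB97X-D/def2-SVP//B3LYP-D3(BJ)/def2-SVP gives a barrier, counted from the separated molecules, that is 8.4 kcal/mol higher, in electronic energy in the gas phase. The remaining level differs from the geometry's own in both functional and basis set. With B3LYP-D3(BJ)/def2-SVP as the reference, M06-2X/def2-TZVP//B3LYP-D3(BJ)/def2-SVP gives a barrier, counted from the separated molecules, that is 14.0 kcal/mol higher, in electronic energy in the gas phase.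

What, then, are the barriers themselves, in the same order of levels? The calculation gives a barrier of 13.6 kcal/mol above the separated molecules, in electronic energy at B3LYP-D3(BJ)/def2-SVP in the gas phase as the reference. Beside it stands a barrier of 13.5 kcal/mol above the separated molecules, in electronic energy at B3LYP-D3(BJ)/6-31G(d)//B3LYP-D3(BJ)/def2-SVP in the gas phase. Next comes a barrier of 17.0 kcal/mol above the separated molecules, in electronic energy at PBE0-D3(BJ)/def2-SVP//B3LYP-D3(BJ)/def2-SVP in the gas phase. Then comes a barrier of 22.0 kcal/mol above the separated molecules, in electronic energy at ωB97X-D/def2-SVP//B3LYP-D3(BJ)/def2-SVP in the gas phase. The series ends with a barrier of 27.6 kcal/mol above the separated molecules, in electronic energy at M06-2X/def2-TZVP//B3LYP-D3(BJ)/def2-SVP in the gas phase.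

Now the reaction energies, in that same order, beginning at the geometry's own level. The step as drawn carries a -28.3 kcal/mol reaction energy between the separate, relaxed molecules of the two sides, in electronic energy at B3LYP-D3(BJ)/def2-SVP in the gas phase. Beside it stands a -25.2 kcal/mol reaction energy between the separate, relaxed molecules of the two sides, in electronic energy at B3LYP-D3(BJ)/6-31G(d)//B3LYP-D3(BJ)/def2-SVP in the gas phase. Next comes a -30.2 kcal/mol reaction energy between the separate, relaxed molecules of the two sides, in electronic energy at PBE0-D3(BJ)/def2-SVP//B3LYP-D3(BJ)/def2-SVP in the gas phase. Then comes a -27.9 kcal/mol reaction energy between the separate, relaxed molecules of the two sides, in electronic energy at ωB97X-D/def2-SVP//B3LYP-D3(BJ)/def2-SVP in the gas phase. The series ends with a -25.5 kcal/mol reaction energy between the separate, relaxed molecules of the two sides, in electronic energy at M06-2X/def2-TZVP//B3LYP-D3(BJ)/def2-SVP in the gas phase.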